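`[Pd+:6]<-1<-2([c:4]3ccccc3-n3nc(C(NC4CC4)=O)c4csc(c4c3=O)N)(<-[CH2:2]=[CH:3]1C(=O)OC)<-[P:5](CC[P:1]2(C)C)(C)C`

Methyl acrylate sits side-on on palladium, held through C2 and C3, with the ester on C3 and C2 a terminal methylene; the same metal, Pd6, carries an aryl group through C4, and the ring carbon next to C4 bears a nitrogen of a pyridazinone fused to an aminothiophene, with a cyclopropyl amide on the pyridazinone ring: `[Pd+:6]<-1<-2([c:4]3ccccc3-n3nc(C(NC4CC4)=O)c4csc(c4c3=O)N)(<-[CH2:2]=[CH:3]1C(=O)OC)<-[P:5](CC[P:1]2(C)C)(C)C>>[Pd+:6]<-12(<-[c:4]3(c(cccc3)-n3nc(C(NC4CC4)=O)c4csc(N)c4c3=O)[CH2:2][C@@H:3]2C(=O)OC)<-[P:5](C)(C)CC[P:1]1(C)C`. The step is the shift of an aryl carbon from cationic palladium to a bound alkene. In the starting complex Pd6 carries bis(dimethylphosphino)ethane. P1 and P5 complete a five-membered ring with the metal. The origin of the structures and energies is OrbMol v2, which is a neural network potential. Which alkene carbon takes the aryl group, and what happens at the metal? As drawn, C4-C2 forms, Pd6-C2 breaks, C3-C2 drops from a double to a single bond and Pd6-C4 loosens. The drawn end form has C2 as a methylene between C4 and C3, and C3 as a new stereocentre carrying the ester and held on Pd6; Pd6, C4, C2 and C3 make a four-membered ring. Does C4 leave the metal altogether? C4 stays on Pd6 at the end in a looser hold, drawn as an arrow. Which ligands lie opposite each other, and were other arrangements followed? At the start C4 stands across Pd6 from P5, at the end C3 from P1; rearranged forms were left out. Must the alkene turn before the shift can begin? The alkene starts in the plane of the other ligands, so no turn from an upright form is in the barrier. Is the cation paired with an anion? The whole holds a single positive charge in all, with no counterion. This is one step of the cycle, from a complex treated as already formed. The forming bond comes first. C4-C2 stands at 2.04 Å in the transition state, against 2.63 Å in the first minimum and 1.53 Å in the second minimum. The alkene carbons follow. C3-C2 is 1.36 Å in the first minimum, 1.42 Å at the transition state and 1.53 Å in the second minimum. The contacts at the metal come next. In the first minimum Pd6-C4 is 2.08 Å, at the saddle point 2.15 Å. Pd6-C2 is 2.33 Å in the first minimum, 2.36 Å at the saddle and 2.72 Å in the second minimum. Pd6-C3 runs from 2.14 Å at the saddle to 2.09 Å in the second minimum. The aryl carbon and the alkene carbon bearing the ester also meet at the metal in an angle. In the first minimum the angle C4-Pd6-C3 is 107°, at the saddle point 90°. The phosphorus atoms complete the picture. At the transition state Pd6-P5 stands at 2.29 Å; it is 2.37 Å in the first minimum and 2.24 Å in the second minimum. Pd6-P1 is 2.28 Å in the first minimum, 2.30 Å at the saddle and 2.35 Å in the second minimum. OrbMol v2 imitates ωB97M-V/def2-TZVPD; a small network taught at this level on like steps corrected its electronic energies. What does the passage over the summit cost, and what does the step release? Barriers are counted from the starting form, in gas-phase electronic energy. The step has a 6.6 kcal/mol barrier. The barrier rests on a single initial conformer. Counted from the start, the final form is 18.4 kcal/mol lower. The second minimum faces 25.0 kcal/mol for the reverse step.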